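What can be read off the drawn structures before any number is asked for? The diene `Br[C:6]([CH:5]=[CH2:1])=[CH2:4]` carries a bromine atom on C6, an inner carbon, next to the methylene end C4; the other methylene end, C1, hangs on C5, which bears only hydrogen. The partner `O=C1OCC[C:3]1=[CH2:2]` is a five-membered lactone with an exocyclic double bond: C3 is a ring carbon joined to the carbonyl carbon of the ester group, and C2 is a free methylene end.

Which bonds must change? On the two meta paths C1-C2 forms and C4-C3 forms, as in `Br[C:6]([CH:5]=[CH2:1])=[CH2:4].O=C1OCC[C:3]1=[CH2:2]>>O=C1OCC[C@:3]12[CH2:4][C:6](Br)=[CH:5][CH2:1][CH2:2]2`. On the two para paths C1-C3 forms and C4-C2 forms, as in `Br[C:6]([CH:5]=[CH2:1])=[CH2:4].O=C1OCC[C:3]1=[CH2:2]>>O=C1OCC[C@:3]12[CH2:1][CH:5]=[C:6](Br)[CH2:4][CH2:2]2`. In every case C5-C6 rises to a double bond while C1-C5, C4-C6 and C2-C3 drop to single bonds, and the reacting atoms form a ring of six atoms at the transition state. Each way of joining the ends comes in an endo and an exo shape, which makes four rival paths.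

What would one guess from the structures alone? The forecaster reasoned that the ester group should leave C2 as the electrophilic end of the double bond. It reasoned that the lone pairs of bromine should enlarge the orbital share of C4 against C1, so that the para joining would be the best match. The forecaster argued that the meta joining would bring the lactone ring close to the bromine, which should set both meta paths above both para paths. Within each joining the forecaster expected that the endo shape would have a slightly smaller barrier, since the carbonyl group could overlap with the diene.

To test this a convention is needed: energies are given in electronic energy at ωB97M-V/def2-TZVP//B3LYP-D3(BJ)/def2-SVP in the gas phase, unless something else is named, and a barrier is counted from the separated molecules. On the ranking, the blind forecast that the barriers would rise in the order the endo para path, the exo para path, the endo meta path and the exo meta path does not hold: in rising order of the barrier in electronic energy above the separated molecules at ωB97M-V/def2-TZVP//B3LYP-D3(BJ)/def2-SVP in the gas phase: the exo meta path, 16.4 kcal/mol, and the exo para path, 16.6 kcal/mol, about the same; the endo para path, 18.0 kcal/mol; the endo meta path, 19.1 kcal/mol.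

How wide is the spread? The four paths span a range of 2.7 kcal/mol between the lowest and the highest value of the barrier in electronic energy above the separated molecules at ωB97M-V/def2-TZVP//B3LYP-D3(BJ)/def2-SVP in the gas phase in the series. What separates the two exo paths? Here the barrier in electronic energy above the separated molecules at ωB97M-V/def2-TZVP//B3LYP-D3(BJ)/def2-SVP in the gas phase of the exo meta path and that of the exo para path lie 0.2 kcal/mol apart, which counts as about the same, and the exo meta path and the exo para path lie too close to name a winner. For the endo shapes, the barrier in electronic energy above the separated molecules at ωB97M-V/def2-TZVP//B3LYP-D3(BJ)/def2-SVP in the gas phase of the endo para path lies 1.6 kcal/mol above that of the exo meta path. Likewise, the barrier in electronic energy above the separated molecules at ωB97M-V/def2-TZVP//B3LYP-D3(BJ)/def2-SVP in the gas phase of the endo meta path lies 2.7 kcal/mol above that of the exo meta path.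

Do the products tell the paths apart? The reaction energies come out as follows, in rising order of the reaction energy in electronic energy between the separate, relaxed molecules of the two sides at ωB97M-V/def2-TZVP//B3LYP-D3(BJ)/def2-SVP in the gas phase: the endo para path, -49.5 kcal/mol, and the exo para path, -49.5 kcal/mol, and the exo meta path, -49.4 kcal/mol, about the same; the endo meta path, -48.2 kcal/mol.

How far have the new bonds come at the saddle points? A definition is due before that: the bond orders are of Wiberg's kind, in the IAO basis and the charges are IAO charges, at B3LYP-D3(BJ)/def2-SVP. As to position, the transition state is early in all four paths. On the endo meta path, C1-C2 has made 43% of its change in bond order at the transition state of the endo meta path, and C4-C3 has made 26% of its change in bond order. On the exo para path, C1-C3 has made 25% of its change in bond order at the transition state of the exo para path, and C4-C2 has made 46% of its change in bond order; in the calculation C4-C2 is further along than C1-C3 at the transition state of the exo para path. On the exo meta path, C1-C2 has made 43% of its change in bond order at the transition state of the exo meta path, and C4-C3 has made 27% of its change in bond order. On the endo para path, C1-C3 has made 24% of its change in bond order at the transition state of the endo para path, and C4-C2 has made 45% of its change in bond order; again at the transition state of the endo para path, C1-C3 is less advanced than C4-C2.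

What charge sits on the methylene end beside the bromine-bearing carbon? The four saddle points line up in rising order of the charge on C4 at the transition state: the endo meta path, -0.28 e, and the exo meta path, -0.28 e, about the same; the endo para path, -0.25 e, and the exo para path, -0.25 e, about the same. Does the charge on C4 go along with the barrier?

Among the four paths, in two of the three pairs that differ in both, the lower barrier in electronic energy above the separated molecules at ωB97M-V/def2-TZVP//B3LYP-D3(BJ)/def2-SVP in the gas phase goes with the less negative charge on C4 at the transition state, in the other one with the more negative: the two do not go one way together; in two further pairs the barrier differs though that charge does not.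

One check remains, the level of the geometry itself. There the endo meta path has a barrier on the endo meta path of 12.1 kcal/mol in electronic energy above the separated molecules at B3LYP-D3(BJ)/def2-SVP in the gas phase. The exo para path comes to a barrier on the exo para path of 9.5 kcal/mol in electronic energy above the separated molecules at B3LYP-D3(BJ)/def2-SVP in the gas phase. The exo meta path shows a barrier on the exo meta path of 9.4 kcal/mol in electronic energy above the separated molecules at B3LYP-D3(BJ)/def2-SVP in the gas phase. The endo para path has a barrier on the endo para path of 10.7 kcal/mol in electronic energy above the separated molecules at B3LYP-D3(BJ)/def2-SVP in the gas phase.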